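Question: how high is the barrier for the ring closure between `[CH2:3]=[CH:6]/[CH:1]=[CH:7]/Br` and `N#C/[CH:8]=[CH:9]/C#N`, how long are the two forming bonds at the saddle point, and where along the path does that saddle point lie?

The forecaster could see the drawn structures, the list of bonds that change, the method and the medium. It could see no energy, no length and no bond order from the calculation. What the drawings show is this. One molecule is a chain of four carbon atoms, C3, C6, C1 and C7, with a bromine atom on C7 and a plain methylene end at C3. The other molecule is an alkene, C8 and C9, with one cyano group on each carbon, the two groups trans to each other. C3-C8 forms and C7-C9 forms, and a six-membered carbocycle results. In the product drawing C6-C1 rises to a double bond. C3-C6 drops to a single bond, C1-C7 drops to a single bond, and C8-C9 drops to a single bond. To fix the names, partner A is `[CH2:3]=[CH:6]/[CH:1]=[CH:7]/Br`, which bears C1, C3, C6 and C7, and partner B is `N#C/[CH:8]=[CH:9]/C#N`, which bears C8 and C9.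

The forecaster reasoned that the two cyano groups pull electron density out of the alkene and lower its acceptor orbital. It expected this to make the alkene a good match for the bromine-bearing chain, so that the barrier should stay moderate. The bromine was thought to withdraw mildly by induction and to give back weakly through its lone pairs, so its effect on the barrier should be small. The forecaster argued that any imbalance between the two new bonds would have to come from the chain, since the alkene carries the same group at both ends. It thought the unsubstituted end C3 the more reactive one, so the bond at C3 should be the shorter of the two at the saddle point, and the bond at the bromine-bearing C7 should be the longer. On the position of the saddle point, the forecaster judged that the forming bonds would still be short of their final lengths while the ring would be largely set, so it guessed a central transition state.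

Now the geometry of the optimised saddle point, where the reacting atoms form a ring of six atoms. At the methylene end the calculation finds C3-C8 at 2.22 Å at the transition state. The forecast of 2.15 Å for C3-C8 is 0.07 Å shorter than the calculated value and counts as a hit. At the bromine-bearing end the same structure has C7-C9 at 2.27 Å. For this second distance, the forecast of 2.38 Å for C7-C9 is 0.11 Å longer than the calculated value and counts as a hit.

The energy comes next, and its convention has to be stated once: the level is ωB97M-V/def2-TZVP//B3LYP-D3(BJ)/def2-SVP in the gas phase and the energies are given in enthalpy, unless something else is named; a barrier is counted from the separated molecules. The climb from the two molecules to the saddle point comes out as a 17.9 kcal/mol barrier in enthalpy above the separated molecules at ωB97M-V/def2-TZVP//B3LYP-D3(BJ)/def2-SVP in the gas phase. As to the height, the blind forecast of 21.0 kcal/mol for the barrier in enthalpy above the separated molecules at ωB97M-V/def2-TZVP//B3LYP-D3(BJ)/def2-SVP in the gas phase lies 3.1 kcal/mol over the calculated value.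

The remaining question is how far the bonding has come at that point. A word on the quantities used: the charges are IAO charges and the bond orders are of Wiberg's kind, in the IAO basis, at B3LYP-D3(BJ)/def2-SVP. Computed for the two new bonds are a C3-C8 bond order of 0.38 at the transition state and a C7-C9 bond order of 0.33. Expressed as progress, the two forming bonds have made 36% of their change in bond order on average. On the place of the saddle point along the path, the blind forecast that the transition state would be central does not hold: the saddle point is early.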